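Two bonds have to be made in `CC(C)(C)[C:5]1=[CH:6]C[CH:9]=[CH:2]1.FC[CH:1]=[O:3]>>CC(C)(C)[C:5]1=[CH:2][C@@H:9]2C[C@H:6]1[O:3][C@H:1]2CF`: C9-C1 and C6-O3. I see no drawn bond that breaks outright. I read the other changes off the drawing. C5-C6 drops to a single bond. C9-C2 drops to a single bond as well. C2-C5 rises to a double bond. C1-O3 drops to a single bond. The tert-butyl group stays on C5, and the fluoromethyl group stays on C1. C6 and C9 belong to a five-membered ring, joined through a methylene group.

The step drawn here, read from left to right, is a hetero-Diels-Alder reaction of a diene with a heterodienophile.

The saddle point and the minima on both sides were optimised at B3LYP-D3(BJ)/def2-SVP. At the saddle point the reacting atoms form a ring of six atoms, and the shape is exo. Every other level here is a single point on those optimised structures. So I have two questions. How high is the saddle point? How far does its number differ from level to level?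

Unless something else is named, an energy here is an electronic energy at B3LYP-D3(BJ)/def2-SVP in the gas phase and a barrier is counted from the separated molecules.

I start at the geometry's own level, where the step has a barrier of 12.8 kcal/mol above the separated molecules, in electronic energy at B3LYP-D3(BJ)/def2-SVP in the gas phase. With the basis set changed, I get a barrier of 17.5 kcal/mol above the separated molecules, in electronic energy at B3LYP-D3(BJ)/def2-TZVP//B3LYP-D3(BJ)/def2-SVP in the gas phase. I move to the next level and find a barrier of 10.1 kcal/mol above the separated molecules, in electronic energy at PBE0-D3(BJ)/def2-SVP//B3LYP-D3(BJ)/def2-SVP in the gas phase. The one after it gives a barrier of 15.7 kcal/mol above the separated molecules, in electronic energy at ωB97X-D/def2-SVP//B3LYP-D3(BJ)/def2-SVP in the gas phase. The last level I take brings a barrier of 14.3 kcal/mol above the separated molecules, in electronic energy at M06-2X/6-31G(d)//B3LYP-D3(BJ)/def2-SVP in the gas phase.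

Now the product side. Where does the bridged product lie against the two starting molecules? I keep the same order of levels. I begin with a reaction energy that comes to -14.7 kcal/mol between the separate, relaxed molecules of the two sides, in electronic energy at B3LYP-D3(BJ)/def2-SVP in the gas phase. Next I write down a reaction energy that comes to -7.7 kcal/mol between the separate, relaxed molecules of the two sides, in electronic energy at B3LYP-D3(BJ)/def2-TZVP//B3LYP-D3(BJ)/def2-SVP in the gas phase. The third entry is a reaction energy that comes to -23.0 kcal/mol between the separate, relaxed molecules of the two sides, in electronic energy at PBE0-D3(BJ)/def2-SVP//B3LYP-D3(BJ)/def2-SVP in the gas phase. The fourth is a reaction energy that comes to -19.4 kcal/mol between the separate, relaxed molecules of the two sides, in electronic energy at ωB97X-D/def2-SVP//B3LYP-D3(BJ)/def2-SVP in the gas phase. I close this list with a reaction energy that comes to -21.4 kcal/mol between the separate, relaxed molecules of the two sides, in electronic energy at M06-2X/6-31G(d)//B3LYP-D3(BJ)/def2-SVP in the gas phase.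

Back to the saddle point. How large is each shift against the geometry's own level? I take the basis set again.

Going from B3LYP-D3(BJ)/def2-SVP to B3LYP-D3(BJ)/def2-TZVP//B3LYP-D3(BJ)/def2-SVP, in electronic energy in the gas phase, raises the barrier, counted from the separated molecules, by 4.7 kcal/mol.

Now the remaining levels, one at a time, and I commit to each before moving on.

Going from B3LYP-D3(BJ)/def2-SVP to PBE0-D3(BJ)/def2-SVP//B3LYP-D3(BJ)/def2-SVP, in electronic energy in the gas phase, lowers the barrier, counted from the separated molecules, by 2.7 kcal/mol.

The next one is quick to write down.

Going from B3LYP-D3(BJ)/def2-SVP to ωB97X-D/def2-SVP//B3LYP-D3(BJ)/def2-SVP, in electronic energy in the gas phase, raises the barrier, counted from the separated molecules, by 2.9 kcal/mol.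

One level remains.

Going from B3LYP-D3(BJ)/def2-SVP to M06-2X/6-31G(d)//B3LYP-D3(BJ)/def2-SVP, in electronic energy in the gas phase, raises the barrier, counted from the separated molecules, by 1.5 kcal/mol. Outside that comparison, ωB97M-V/def2-TZVP, which benchmarks usually find more accurate, gives this step a barrier of 17.7 kcal/mol and a reaction energy of -16.1 kcal/mol on the same geometries.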